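`CC(C)CC[S:9]C.C[CH2:1][Br:6]`

As drawn, S9 of `CC(C)CC[S:9]C` bears a methyl group and a branched alkyl chain, and neither carries any charge. C1 of `C[CH2:1][Br:6]` bears a methyl group, two hydrogens and Br6. The whole step is written `CC(C)CC[S:9]C.C[CH2:1][Br:6]>>CC(C)CC[S@@+:9](C)[CH2:1]C.[Br-:6]`. As drawn, from left to right, this step is a bimolecular alkylation of a sulfide by an alkyl halide to a sulfonium salt. The new bond S9-C1 forms and C1-Br6 breaks in the same step. The drawn product side has a formal positive charge on S9 and a bromide anion, while the reactant side has no formal charges.

From these structures one would expect S9 to remain a reasonably good nucleophile. The forecaster pictured attack on C1 from the side opposite Br6. It reasoned that approach to a primary carbon should be easy and that bromide should be a good leaving group. The forecaster expected the polar medium to ease a dipolar transition state, but it reasoned that bond reorganisation would still cost a fair amount. The forecaster concluded that the barrier should be the one usual for a neutral sulfide displacing bromide from a primary alkyl halide. For the overall energy, it reasoned that the new sulfur-carbon bond should roughly balance the lost carbon-bromine bond and the cost of separating charges. It expected the separated ions to lie somewhat below the reactants.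

How high, then, is the saddle point between these two sides? Barriers are counted from the separated molecules; unless something else is named they are given in electronic energy, in a conductor-like polarizable continuum model of acetonitrile, at ωB97M-V/def2-TZVP//B3LYP-D3(BJ)/ma-def2-SVP (with p functions on hydrogen); the geometries were optimised in that medium too. The calculation finds a barrier in electronic energy above the separated molecules at ωB97M-V/def2-TZVP//B3LYP-D3(BJ)/ma-def2-SVP (with p functions on hydrogen) in a conductor-like polarizable continuum model of acetonitrile that comes to 18.2 kcal/mol. The blind forecast of 22.0 kcal/mol for the barrier in electronic energy above the separated molecules at ωB97M-V/def2-TZVP//B3LYP-D3(BJ)/ma-def2-SVP (with p functions on hydrogen) in a conductor-like polarizable continuum model of acetonitrile came out 3.8 kcal/mol too high.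

The separated molecules are one possible zero, and the complex of the two partners is another. The same saddle point has a barrier in electronic energy above the complex of the two partners at ωB97M-V/def2-TZVP//B3LYP-D3(BJ)/ma-def2-SVP (with p functions on hydrogen) in a conductor-like polarizable continuum model of acetonitrile that comes to 20.3 kcal/mol. Counted from the complex of the two partners the barrier in electronic energy at B3LYP-D3(BJ)/ma-def2-SVP (with p functions on hydrogen) in a conductor-like polarizable continuum model of acetonitrile is 2.5 kcal/mol higher than counted from the separated molecules. One caution: in a basis of this size each partner borrows the other's basis functions once the two are close, which lowers the complex and the transition state by a few kcal/mol against the separated molecules (basis-set superposition).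

The choice of functional and basis set is a separate question, and it can be asked with the structures left as they are. On the geometries optimised at B3LYP-D3(BJ)/ma-def2-SVP (with p functions on hydrogen), the saddle point's and those of the minima on both sides, the barrier in electronic energy above the separated molecules in a conductor-like polarizable continuum model of acetonitrile comes to 12.0 kcal/mol at B3LYP-D3(BJ)/ma-def2-SVP (with p functions on hydrogen), 12.0 kcal/mol at B3LYP-D3(BJ)/def2-TZVP, 18.4 kcal/mol at M06-2X/def2-TZVP and 18.2 kcal/mol at ωB97M-V/def2-TZVP.

The medium is the last thing varied. Going from the gas phase to a conductor-like polarizable continuum model of dichloromethane at B3LYP-D3(BJ)/ma-def2-SVP (with p functions on hydrogen), both on the geometries optimised in a conductor-like polarizable continuum model of acetonitrile, in electronic energy, lowers the barrier, counted from the separated molecules, by 8.4 kcal/mol. With a second continuum, going from the gas phase to a conductor-like polarizable continuum model of acetonitrile at B3LYP-D3(BJ)/ma-def2-SVP (with p functions on hydrogen), both on the geometries optimised in a conductor-like polarizable continuum model of acetonitrile, in electronic energy, lowers the barrier, counted from the separated molecules, by 9.5 kcal/mol. A third completes the series: going from the gas phase to a conductor-like polarizable continuum model of water at B3LYP-D3(BJ)/ma-def2-SVP (with p functions on hydrogen), both on the geometries optimised in a conductor-like polarizable continuum model of acetonitrile, in electronic energy, lowers the barrier, counted from the separated molecules, by 9.7 kcal/mol.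

What remains is where the step leads. The step has a reaction energy of -8.5 kcal/mol in electronic energy between the separate, relaxed molecules of the two sides at ωB97M-V/def2-TZVP//B3LYP-D3(BJ)/ma-def2-SVP (with p functions on hydrogen) in a conductor-like polarizable continuum model of acetonitrile. The blind forecast of -4.0 kcal/mol for the reaction energy in electronic energy between the separate, relaxed molecules of the two sides at ωB97M-V/def2-TZVP//B3LYP-D3(BJ)/ma-def2-SVP (with p functions on hydrogen) in a conductor-like polarizable continuum model of acetonitrile came out 4.5 kcal/mol too high. The path shows a reaction energy of -12.7 kcal/mol in electronic energy between the minima at the two ends of the path at ωB97M-V/def2-TZVP//B3LYP-D3(BJ)/ma-def2-SVP (with p functions on hydrogen) in a conductor-like polarizable continuum model of acetonitrile. The geometry's own level gives a reaction energy of -12.5 kcal/mol in electronic energy between the minima at the two ends of the path at B3LYP-D3(BJ)/ma-def2-SVP (with p functions on hydrogen) in a conductor-like polarizable continuum model of acetonitrile.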